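Start with what you can read off the drawing, the groups on and next to the reacting atoms, and here is the whole reaction: `C[N-:7][N+:1]#[C:3]C(F)(F)F.C[C:4]#[C:6]CO>>C[n:7]1[n:1][c:3](C(F)(F)F)[c:4](C)[c:6]1CO`. As drawn, from left to right, this step is a 1,3-dipolar cycloaddition of a nitrile imine to an alkyne. What does the nitrile imine `C[N-:7][N+:1]#[C:3]C(F)(F)F` carry? At one end stands N7, with a methyl group and a formal negative charge. In the middle stands N1, with a formal positive charge, joined to N7 and, by a triple bond, to C3. At the other end, C3 bears the trifluoromethyl group. And the alkyne `C[C:4]#[C:6]CO`? Its triple bond joins C4 and C6. C4 bears a methyl group, and C6 bears a methylene carbon that carries the hydroxyl group. The two ends of this triple bond thus carry different groups, and the drawing tells you which end goes where. Which bonds form? Two do, C3-C4 and N7-C6, and each joins one end of the nitrile imine to one end of the alkyne. The carbon with the trifluoromethyl group meets the carbon with the methyl group, and the nitrogen with the methyl group meets the carbon with the hydroxymethyl group. N1 takes no new partner. At the saddle point the reacting atoms N7, N1, C3, C4 and C6 form a ring of five atoms. What is new in the product `C[c:4]1[c:3](C(F)(F)F)[n:1][n:7](C)[c:6]1CO`? It has a five-membered ring of two nitrogens and three carbons, with no formal charge on N7 or N1, and neither C3-N1 nor C4-C6 is drawn as a triple bond any more. The hydroxyl group takes no part and stands on its methylene carbon on both sides of the arrow. Electronic energies in the gas phase, barriers from the separated molecules; both levels on geometries from B3LYP-D3(BJ)/def2-SVP. 3.8 kcal/mol at B3LYP-D3(BJ)/def2-SVP, 8.5 kcal/mol at ωB97M-V/def2-TZVP: this step's barrier moves by +4.7 kcal/mol between the two. Its class, 103 steps computed alike, has a median of +3.5 kcal/mol for that change, with eight of ten from +2.6 kcal/mol to +4.8 kcal/mol: this step lies inside that span. The barrier at B3LYP-D3(BJ)/def2-SVP with the class's median added came within 1.3 kcal/mol of the barrier at ωB97M-V/def2-TZVP in eight of ten or more of these steps: allow for as much on a next step of the class. On this step itself 3.8 kcal/mol with the median added gives 7.3 kcal/mol, 1.2 kcal/mol from the 8.5 kcal/mol at ωB97M-V/def2-TZVP: within that allowance; without the median added the miss is 4.7 kcal/mol; this step is itself among the 103 steps counted.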